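Which bonds are made and which are broken in the step `N#CC[C:9](CC#N)=[S+:6][O-:2].FC(F)(F)[C:4]#[CH:7]>>N#CC[C:9]1(CC#N)[S:6][O:2][C:4](C(F)(F)F)=[CH:7]1`, and what stands at the reacting atoms?

Two bonds have to be made, C9-C7 and O2-C4. What has to go is one bond each out of two multiple bonds: C9-S6 drops to a single bond and C7-C4 drops to a double bond. The step drawn here, read from left to right, is a 1,3-dipolar cycloaddition of a sulfine (a thiocarbonyl oxide) to an alkyne.

The sulfine on the left, `N#CC[C:9](CC#N)=[S+:6][O-:2]`, is a neutral molecule drawn with two formal charges, positive on S6 and negative on O2. Its carbon C9 is double-bonded to S6, and S6 is single-bonded to O2, a terminal atom with no other partner. C9 carries two cyanomethyl groups and no hydrogen. The alkyne, `[CH:7]#[C:4]C(F)(F)F`, is a terminal one, with a triple bond between its two carbons: C7 carries a hydrogen, and C4 carries a trifluoromethyl group. The new bond from C9 goes to the hydrogen-bearing carbon C7, and the new bond from O2 goes to C4, the carbon with the trifluoromethyl group.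

On the right stands `N#CC[C:9]1(CC#N)[CH:7]=[C:4](C(F)(F)F)[O:2][S:6]1`, one neutral molecule with a ring of five atoms, running C9, S6, O2, C4, C7 and back to C9. The formal charges of the left side are gone. C9 has four single bonds, two of them in the ring and two to the cyanomethyl groups. The sulfur S6 has two bonds, both in the ring.

Electronic energies in the gas phase are used throughout; reaction energies are differences between the separate, relaxed molecules of the two sides; the two levels differ in how the energy is computed, not in the structures: the geometries are those of B3LYP-D3(BJ)/def2-SVP. The reaction energy of this step is -67.9 kcal/mol at B3LYP-D3(BJ)/def2-SVP, -49.8 kcal/mol at B3LYP-D3(BJ)/def2-TZVP, a shift of +18.1 kcal/mol. In this class, with 679 steps counted, the median shift is +19.0 kcal/mol and eight of ten fall between +17.7 kcal/mol and +20.7 kcal/mol; this step, one of those counted, lies inside that span. On a further step of the class, the estimate of the reaction energy at B3LYP-D3(BJ)/def2-TZVP is the value at B3LYP-D3(BJ)/def2-SVP plus 19.0 kcal/mol; 1.7 kcal/mol is the margin, as far as that span reaches from the median; that margin is on the change of level alone. This step by the rule: -67.9 kcal/mol plus 19.0 kcal/mol comes to -48.9 kcal/mol; the calculation at B3LYP-D3(BJ)/def2-TZVP has -49.8 kcal/mol; the difference, 0.9 kcal/mol, is inside the margin.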